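`CC1(C)[C@@H](C=O)[C@@H:3]2[C:1](=O)[O:8][C@H:9]1[CH:5]=[CH:7]2`

A: Start with the reacting atoms. C1 is a carbonyl carbon, bonded to O8 and to C3, and O8 is bonded in turn to C9. C3 stands next to the ring carbon that carries the formyl group, and C9 stands next to the ring carbon with the two methyl groups. C5 and C7, joined by a double bond, bridge C9 and C3.

B: And what becomes of them?

A: As drawn, the step runs `CC1(C)[C@@H](C=O)[C@@H:3]2[C:1](=O)[O:8][C@H:9]1[CH:5]=[CH:7]2>>O=[C:1]=[O:8].CC1(C)[C@@H](C=O)[CH:3]=[CH:7][CH:5]=[CH:9]1`. 

A: As drawn, from left to right, this step is a retro-Diels-Alder loss of carbon dioxide from the bicyclic adduct of a 2-pyrone and an alkene.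

B: Which bonds have to change?

A: C3-C1 and C9-O8 break. C3-C7 and C5-C9 each rise to a double bond, C7-C5 drops to a single bond, and O8-C1 rises to a double bond.

B: Where was the saddle point located?

A: At B3LYP-D3(BJ)/def2-SVP. The saddle point and the minima on both sides were optimised there, and each of the other levels is a single point on those geometries.

B: Then two questions for this one saddle point. What does going to each other level do to the barrier, and how high is the barrier at each?

A: Begin with the convention. The setting, unless another is named: electronic energy, B3LYP-D3(BJ)/def2-SVP, the gas phase, with a barrier measured from the reactant at its lowest located minimum. Now the shifts, one level at a time. With B3LYP-D3(BJ)/def2-SVP as the reference, B3LYP/6-31G(d)//B3LYP-D3(BJ)/def2-SVP gives a barrier, counted from the reactant at its lowest located minimum, that is 1.2 kcal/mol lower, in electronic energy in the gas phase.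

B: The next level?

A: With B3LYP-D3(BJ)/def2-SVP as the reference, PBE0-D3(BJ)/def2-SVP//B3LYP-D3(BJ)/def2-SVP gives a barrier, counted from the reactant at its lowest located minimum, that is 5.6 kcal/mol higher, in electronic energy in the gas phase.

B: And the remaining one?

A: With B3LYP-D3(BJ)/def2-SVP as the reference, M06-2X/def2-TZVP//B3LYP-D3(BJ)/def2-SVP gives a barrier, counted from the reactant at its lowest located minimum, that is 7.2 kcal/mol higher, in electronic energy in the gas phase.

B: Now the barriers themselves, in the same order, beginning at the geometry's own level.

A: The calculation places the saddle point at a barrier of 33.9 kcal/mol at B3LYP-D3(BJ)/def2-SVP in the gas phase, in electronic energy, above the reactant at its lowest located minimum. Next stands a barrier of 32.7 kcal/mol at B3LYP/6-31G(d)//B3LYP-D3(BJ)/def2-SVP in the gas phase, in electronic energy, above the reactant at its lowest located minimum. Then comes a barrier of 39.5 kcal/mol at PBE0-D3(BJ)/def2-SVP//B3LYP-D3(BJ)/def2-SVP in the gas phase, in electronic energy, above the reactant at its lowest located minimum. The remaining level gives a barrier of 41.1 kcal/mol at M06-2X/def2-TZVP//B3LYP-D3(BJ)/def2-SVP in the gas phase, in electronic energy, above the reactant at its lowest located minimum.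

B: What about the two ends of the step, the bicyclic reactant on one side and the two products on the other?

A: The geometry's own level has a -2.8 kcal/mol reaction energy at B3LYP-D3(BJ)/def2-SVP in the gas phase, in electronic energy, between the separate, relaxed molecules of the two sides. Next stands a -8.2 kcal/mol reaction energy at B3LYP/6-31G(d)//B3LYP-D3(BJ)/def2-SVP in the gas phase, in electronic energy, between the separate, relaxed molecules of the two sides. Then comes a 4.5 kcal/mol reaction energy at PBE0-D3(BJ)/def2-SVP//B3LYP-D3(BJ)/def2-SVP in the gas phase, in electronic energy, between the separate, relaxed molecules of the two sides. The remaining level gives a -3.8 kcal/mol reaction energy at M06-2X/def2-TZVP//B3LYP-D3(BJ)/def2-SVP in the gas phase, in electronic energy, between the separate, relaxed molecules of the two sides.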